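`COC[NH2+:3][BH3-:8].C1CC([N:2]=[CH2:1])C1`

Two bonds have to be made here, H3-N2 and H8-C1, and two have to be broken, H3-N3 and B8-H8, in the reaction `COC[NH2+:3][BH3-:8].C1CC([N:2]=[CH2:1])C1>>COC[NH:3][BH2:8].C1CC([NH:2][CH3:1])C1`. The step drawn here, read from left to right, is a transfer of two hydrogens from an amine borane to an imine.

I start with the drawing. The amine borane `[BH3-:8][NH2+:3]COC` has N3 bonded to B8, with a formal plus charge on N3 and a formal minus charge on B8. N3 carries H3, one other hydrogen and a methoxymethyl group, and B8 carries H8 and two other hydrogens. The imine `[CH2:1]=[N:2]C1CCC1` carries a four-membered carbon ring. Its N2 sits on that ring and is double bonded to the methylene carbon C1. H3 moves from N3 to N2, and H8 moves from B8 to C1. The two hydrogens leave one bonded pair of atoms, N3 and B8, and arrive at another pair, N2 and C1. C1-N2 drops to a single bond, which gives the amine `[CH3:1][NH:2]C1CCC1` with a methyl group on N2. N3 and B8 stay joined in `BNCOC`, and the formal charges on them are gone.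

That is all the drawing tells me. What I want from the calculation is the height of the climb and the way these bonds move along it. Unless something else is named, barriers are counted from the complex of the two partners and given in electronic energy, in the gas phase, at B3LYP-D3(BJ)/def2-SVP. Charges are IAO charges and bond orders are Wiberg bond orders in the IAO basis.

Take H3 and H8, the two atoms that travel, and read the four bonds that hold them. 3% into the stretch of the path in which the bonds change, the electronic energy at B3LYP-D3(BJ)/def2-SVP in the gas phase stands at 9.4 kcal/mol above the complex of the two partners; H3-N2 is 1.67 Å long (bond order 0.13), H8-C1 is 2.05 Å long (0.06), H3-N3 is 1.05 Å long (0.76), B8-H8 is 1.23 Å long (0.90).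

Where does the transition state lie? The transition state comes at 41% of the stretch of the path in which the bonds change. What do the four bonds look like at that spot? 41% into the stretch of the path in which the bonds change, the electronic energy at B3LYP-D3(BJ)/def2-SVP in the gas phase stands at 17.8 kcal/mol above the complex of the two partners; H3-N2 is 1.35 Å long (bond order 0.39), H8-C1 is 1.50 Å long (0.36), H3-N3 is 1.23 Å long (0.51), B8-H8 is 1.36 Å long (0.58). Which of the four has come furthest there? H3-N2, H8-C1, H3-N3 and B8-H8 are about equally far along at the transition state. And how does that place the transition state on the way from one side to the other? Early or late is judged here by the bond orders: on average the four forming and breaking bonds have come 38% of their way at the transition state (early under 40%, late over 60%), which makes it early; the place on the way, in per cent of the stretch, is a second measure.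

How high is the climb to that transition state? The calculation gives a barrier of 17.8 kcal/mol at B3LYP-D3(BJ)/def2-SVP in the gas phase, in electronic energy, above the complex of the two partners. Beside it stands a barrier of 22.6 kcal/mol at ωB97M-V/def2-TZVP//B3LYP-D3(BJ)/def2-SVP in the gas phase, in electronic energy, above the complex of the two partners.

Do H3-N2 and H8-C1 change together or one after the other? Along the path H3-N2 and H8-C1 change together. The path has a single stage.

Next look at H3-N3 and B8-H8, the two bonds that have to break. 99% into the stretch of the path in which the bonds change, the electronic energy at B3LYP-D3(BJ)/def2-SVP in the gas phase stands at 13.8 kcal/mol below the complex of the two partners; H3-N2 is 1.02 Å long (bond order 0.87), H8-C1 is 1.12 Å long (0.89), H3-N3 is 1.97 Å long (0.04), B8-H8 is 2.01 Å long (0.06). The path goes on beyond the point at 99% of that stretch: the energy there is still 10.8 kcal/mol above the minimum at the product end of the path. The step as a whole comes out with a -24.6 kcal/mol reaction energy at B3LYP-D3(BJ)/def2-SVP in the gas phase, in electronic energy, between the minima at the two ends of the path.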